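In `c1ccc([N+:7](=[NH:5])[NH-:2])cc1.[CH:9]#[CH:3]>>c1ccc([N:7]2[NH:5][CH:9]=[CH:3][NH:2]2)cc1` the bonds that have to be made are N5-C9 and N2-C3. As drawn, from left to right, this step is a 1,3-dipolar cycloaddition of an azimine to an alkyne. The azimine `[NH:5]=[N+:7]([NH-:2])c1ccccc1` is a chain of three nitrogens. N7 stands in the middle, carries the formal positive charge and bears a phenyl ring. N5 at one end is double-bonded to N7 and holds one hydrogen. N2 at the other end is single-bonded to N7, carries the formal negative charge and also holds one hydrogen. In the alkyne `[CH:9]#[CH:3]`, C9 and C3 are joined by a triple bond, and each bears one hydrogen and nothing else. N5-N7 drops to a single bond. C9-C3 becomes a double bond in the product `[CH:3]1=[CH:9][NH:5][N:7](c2ccccc2)[NH:2]1`, and each of its carbons now has a nitrogen and a hydrogen. In that product the formal charges are gone from N7 and N2. Its five-membered ring runs N7, N5, C9, C3, N2. Barriers are told in electronic energy, at B3LYP-D3(BJ)/def2-SVP; the structures are the gas-phase ones throughout, and a solvent model is laid on them in single-point calculations; every barrier is taken from the separated molecules. From the gas phase to a conductor-like polarizable continuum model of acetonitrile this step's barrier goes from 8.6 kcal/mol to 11.1 kcal/mol, and the shift is +2.5 kcal/mol. Looking at all 406 counted steps of this class, the median of the shifts is +3.6 kcal/mol, and +1.4 kcal/mol to +5.9 kcal/mol is the span of eight in ten; this step is one of the counted; it lies within that span. With a further step of the class in view, the barrier in the conductor-like model of acetonitrile is estimated as the one in the gas phase plus 3.6 kcal/mol, the margin being 2.3 kcal/mol, the span's greatest distance from the median; the margin is as wide as the shift scatters in the class and says nothing of a model's accuracy; the margin of this class is larger than half of its median shift (2.3 kcal/mol against 3.6 kcal/mol): in eight of ten counted steps the barrier shifts the same way, by +1.4 kcal/mol at one end and +5.9 kcal/mol at the other. This step's barrier by the rule is 8.6 kcal/mol plus 3.6 kcal/mol, which is 12.2 kcal/mol; in the conductor-like model of acetonitrile the calculation finds 11.1 kcal/mol, so that 1.1 kcal/mol lies between the two, inside the margin; without the 3.6 kcal/mol of the rule the gap is 2.5 kcal/mol.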